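`O=[C:8]=[C:9](Cl)Cl.CC(C)CC(C)(C)[C:5]#[CH:7]`

Look at the two partners as drawn. In the ketene, C8 carries the oxygen and C9 carries two chlorines. In the alkyne, C7 carries one hydrogen, and C5 is bonded to a quaternary carbon with two methyl groups and an isobutyl chain. Here is the whole step: `O=[C:8]=[C:9](Cl)Cl.CC(C)CC(C)(C)[C:5]#[CH:7]>>CC(C)CC(C)(C)[C:5]1=[CH:7][C:9](Cl)(Cl)[C:8]1=O`. As drawn, from left to right, this step is a [2+2] cycloaddition of a ketene with an alkyne to a cyclobutenone.

What changes? Two bonds form, C9-C7 and C8-C5. C9-C8 drops to a single bond, and C5-C7, drawn triple on the left, is drawn double on the right. The product holds a four-membered ring.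

Now you want a number. How high is the barrier of this step? And when a colleague asks for "the barrier", which of several correct values do you hand over? Before any energy, fix the ground for everything that comes: the setting, unless another is named: electronic energy, ωB97M-V/def2-TZVP//B3LYP-D3(BJ)/def2-SVP, the gas phase, with a barrier measured from the separated molecules.

You start from the saddle point's electronic energy, and the calculation gives a barrier of 15.9 kcal/mol in electronic energy above the separated molecules at ωB97M-V/def2-TZVP//B3LYP-D3(BJ)/def2-SVP in the gas phase. What happens with zero-point energy? You get a barrier of 16.5 kcal/mol in electronic energy with zero-point energy above the separated molecules at ωB97M-V/def2-TZVP//B3LYP-D3(BJ)/def2-SVP in the gas phase. And with enthalpy? The same saddle point has a barrier of 15.9 kcal/mol in enthalpy above the separated molecules at ωB97M-V/def2-TZVP//B3LYP-D3(BJ)/def2-SVP in the gas phase. Now turn to free energy, where you find a barrier of 30.2 kcal/mol in free energy (harmonic, 1 atm) above the separated molecules at ωB97M-V/def2-TZVP//B3LYP-D3(BJ)/def2-SVP in the gas phase. Treat the low modes another way and you have a barrier of 30.7 kcal/mol in free energy (low modes after Grimme, 1 atm) above the separated molecules at ωB97M-V/def2-TZVP//B3LYP-D3(BJ)/def2-SVP in the gas phase.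

One more choice remains, the standard state. The standard state is the reference concentration of each dissolved species at which a free energy is quoted. With that choice changed, the harmonic treatment gives a barrier of 28.3 kcal/mol in free energy (harmonic, 1 M) above the separated molecules at ωB97M-V/def2-TZVP//B3LYP-D3(BJ)/def2-SVP in the gas phase. Keep the new standard state, go back to the other low-mode treatment, and you arrive at a barrier of 28.8 kcal/mol in free energy (low modes after Grimme, 1 M) above the separated molecules at ωB97M-V/def2-TZVP//B3LYP-D3(BJ)/def2-SVP in the gas phase.

Next, hold the geometries fixed and change the level of theory. What becomes of the barrier? Level after level on the same structures (the saddle point and the minima on both sides, from B3LYP-D3(BJ)/def2-SVP), the barrier in electronic energy above the separated molecules in the gas phase reads 7.6 kcal/mol at B3LYP-D3(BJ)/def2-SVP, 7.3 kcal/mol at B3LYP-D3(BJ)/6-31G(d), 12.9 kcal/mol at B3LYP-D3(BJ)/def2-TZVP, 16.7 kcal/mol at ωB97X-D/def2-TZVP and 15.9 kcal/mol at ωB97M-V/def2-TZVP. Now take each against the level of the geometry, one at a time. To begin, with B3LYP-D3(BJ)/def2-SVP as the reference, B3LYP-D3(BJ)/6-31G(d)//B3LYP-D3(BJ)/def2-SVP moves the barrier, counted from the separated molecules, by no more than 0.3 kcal/mol, in electronic energy in the gas phase: the two values count as about the same. Next, with B3LYP-D3(BJ)/def2-SVP as the reference, B3LYP-D3(BJ)/def2-TZVP//B3LYP-D3(BJ)/def2-SVP gives a barrier, counted from the separated molecules, that is 5.3 kcal/mol higher, in electronic energy in the gas phase. Then, with B3LYP-D3(BJ)/def2-SVP as the reference, ωB97X-D/def2-TZVP//B3LYP-D3(BJ)/def2-SVP gives a barrier, counted from the separated molecules, that is 9.1 kcal/mol higher, in electronic energy in the gas phase.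

And where does the step lead? The step has a -52.8 kcal/mol reaction energy in electronic energy between the minima at the two ends of the path at ωB97M-V/def2-TZVP//B3LYP-D3(BJ)/def2-SVP in the gas phase. The path has a -51.9 kcal/mol reaction energy in electronic energy between the minima at the two ends of the path at B3LYP-D3(BJ)/def2-SVP in the gas phase.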